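`c1cc([Se:4]c2ccoc2)co1.C[C:6](=[O:1])[O:5][OH:3]`

Start with what is bonded to what. Se4 is bonded to two ring carbons and carries nothing else. Each of those rings is a furan, five atoms with one oxygen among them. In the peracid, H3 sits on O3, O3 is bonded to O5, and O5 is bonded to C6, which also carries O1 and a methyl group. The drawing for the whole change is `c1cc([Se:4]c2ccoc2)co1.C[C:6](=[O:1])[O:5][OH:3]>>c1cc([Se:4](c2ccoc2)=[O:3])co1.C[C:6]([OH:1])=[O:5]`.

The step drawn here, read from left to right, is an oxidation of a selenide to the selenoxide by a peracid.

Reading across the arrow, Se4-O3 forms and O3-O5 breaks, so O3 moves over to selenium. H3-O1 forms and O3-H3 breaks, so H3 moves on to O1. O5-C6 rises to a double bond and C6-O1 drops to a single bond.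

How much does all this cost at the top of the path? From which starting point is that cost counted? And how far does the figure move when the method changes on the same geometries?

Unless something else is named, an energy here is an electronic energy at ωB97M-V/def2-TZVP on geometries from B3LYP-D3(BJ)/def2-SVP in the gas phase and a barrier is counted from the separated molecules. For this step the calculation arrives at a barrier that comes to 15.2 kcal/mol in electronic energy above the separated molecules at ωB97M-V/def2-TZVP//B3LYP-D3(BJ)/def2-SVP in the gas phase.

The two molecules also form a complex, and that gives a second zero. Counted from there, the same saddle point carries a barrier that comes to 21.1 kcal/mol in electronic energy above the complex of the two partners at ωB97M-V/def2-TZVP//B3LYP-D3(BJ)/def2-SVP in the gas phase. Turning to the method that made the geometries, counted from the complex of the two partners the barrier in electronic energy at B3LYP-D3(BJ)/def2-SVP in the gas phase is 10.1 kcal/mol higher than counted from the separated molecules. One caution: in a basis of this size each partner borrows the other's basis functions once the two are close, which lowers the complex and the transition state by a few kcal/mol against the separated molecules (basis-set superposition).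

Next comes the method itself. The structures stay fixed, and only the way their energies are worked out changes. Side by side, the barrier in electronic energy above the separated molecules in the gas phase, always with the saddle point and the minima on both sides as optimised at B3LYP-D3(BJ)/def2-SVP, comes to 2.8 kcal/mol at B3LYP-D3(BJ)/def2-SVP, 6.8 kcal/mol at B3LYP/6-31G(d), 2.4 kcal/mol at B3LYP-D3(BJ)/6-31G(d) and 15.2 kcal/mol at ωB97M-V/def2-TZVP. Two of those figures can also be held against the method of the geometries. With B3LYP-D3(BJ)/def2-SVP as the reference, B3LYP/6-31G(d)//B3LYP-D3(BJ)/def2-SVP gives a barrier, counted from the separated molecules, that is 4.0 kcal/mol higher, in electronic energy in the gas phase. For the second, with B3LYP-D3(BJ)/def2-SVP as the reference, B3LYP-D3(BJ)/6-31G(d)//B3LYP-D3(BJ)/def2-SVP moves the barrier, counted from the separated molecules, by no more than 0.4 kcal/mol, in electronic energy in the gas phase: the two values count as about the same.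

Last comes the surrounding medium, taken as two solvents, each in two continuum models. Take the first solvent: the barrier, counted from the separated molecules, moves by 0.7 kcal/mol on the way from the gas phase into a conductor-like polarizable continuum model of acetonitrile, at B3LYP-D3(BJ)/def2-SVP, in electronic energy: the two values count as about the same. In its second model, the barrier, counted from the separated molecules, rises by 1.4 kcal/mol on the way from the gas phase into the SMD (solvation model based on density) continuum model of acetonitrile, at B3LYP-D3(BJ)/def2-SVP, in electronic energy. Then the other solvent, in the same two models: the barrier, counted from the separated molecules, moves by 0.5 kcal/mol on the way from the gas phase into a conductor-like polarizable continuum model of toluene, at B3LYP-D3(BJ)/def2-SVP, in electronic energy: the two values count as about the same. With the second of them, the barrier, counted from the separated molecules, rises by 1.1 kcal/mol on the way from the gas phase into the SMD (solvation model based on density) continuum model of toluene, at B3LYP-D3(BJ)/def2-SVP, in electronic energy.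

Where does the step lead? On the right stand the selenoxide `O=[Se](c1ccoc1)c1ccoc1` and acetic acid `CC(=O)O`. The path shows a -32.5 kcal/mol reaction energy in electronic energy between the minima at the two ends of the path at B3LYP-D3(BJ)/def2-SVP in the gas phase. The step yields a -35.6 kcal/mol reaction energy in electronic energy between the minima at the two ends of the path at ωB97M-V/def2-TZVP//B3LYP-D3(BJ)/def2-SVP in the gas phase.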